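The question is which bonds change in the step `C1C[C@@H](C=CC1)c1cc(O)c([c:4]c1OC[CH:7]=[CH2:3])[C@@H]1C=CCCC1>>C1[CH:7][CH2:3][c:4]2c([C@@H]3C=CCCC3)c(O)cc([C@@H]3C=CCCC3)c2O1` and how high its barrier is.

One bond has to be made: C3-C4 forms. No bond is drawn as breaking. C3-C7 is the double bond of the allyl group in the reactant and drops to a single bond in the product. C4 is the ring carbon that carries the radical in the reactant, and it bears no hydrogen. Its two ring neighbours bear the allyloxy oxygen and a cyclohexenyl group. C3 is the terminal methylene of the allyl group. C7, the inner carbon of that group, bears one hydrogen and the methylene bound to oxygen, and in the product it is the carbon drawn as the radical. The hydroxyl group and the other cyclohexenyl group stand on other ring carbons.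

What happens here is a closure of a six-membered ring by an aryl radical at an allyl group.

How long is C3-C7 in the reactant? The calculation gives a C3-C7 distance of 1.32 Å at the path's start. How far apart are C3 and C4 in the transition state, and what length has C3-C7 there? The optimised structure shows a C3-C4 length of 2.31 Å in the transition state, beside a C3-C7 distance of 1.34 Å in the transition structure. And what do these two bonds measure once the ring is closed? The closed ring shows C3-C4 of length 1.51 Å at the path's product end and a C3-C7 distance of 1.49 Å at the product end of the path.

How high is the barrier, and what is the energy balance of the step? For these numbers, counting starts at the path's first minimum, with gas-phase free energy (low modes after Grimme, at 298 K and 1 atm). OrbMol v2 (a neural network potential) provided energies and structures. The closure of the ring has a barrier that comes to 7.7 kcal/mol in the calculation. Its computed balance is a reaction energy of -33.3 kcal/mol between the path's two minima. The path was followed from a single initial conformer. The potential imitates ωB97M-V in def2-TZVPD.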